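`CC/[C:7](=[CH:9]/[CH:6]=[N:3]/C)[O:2][SiH:1](C)C`

A: Put a difluoromethyl group in place of the ethyl group on C7: what happens to the barrier for moving silicon from oxygen to nitrogen?

B: Draw the reaction for me, beginning with the ethyl member.

A: The ethyl member runs `CC/[C:7](=[CH:9]/[CH:6]=[N:3]/C)[O:2][SiH:1](C)C>>CC[C:7](/[CH:9]=[CH:6]\[N:3](C)[SiH:1](C)C)=[O:2]`. N3-Si1 forms and O2-Si1 breaks. The difluoromethyl member starts from `C/[N:3]=[CH:6]/[CH:9]=[C:7](/C(F)F)[O:2][SiH:1](C)C`, with the same labels on the reacting atoms.

B: Where does the changed group sit relative to those atoms?

A: On C7. As drawn, C7 neither gains nor loses a neighbour, but it carries O2, the atom that loses silicon. N3 stands three bonds away from C7, across C9 and C6.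

B: Two questions, then. What does the swap do to the barrier, and what do the two transition states look like?

A: Take the barrier. Barriers are counted from the reactant at its lowest located minimum; unless something else is named they are given in electronic energy, in the gas phase, at ωB97M-V/def2-TZVP//B3LYP-D3(BJ)/def2-SVP. In the calculation, going from the ethyl member to the difluoromethyl member raises the barrier in electronic energy above the reactant at its lowest located minimum at ωB97M-V/def2-TZVP//B3LYP-D3(BJ)/def2-SVP in the gas phase by 1.9 kcal/mol, from 3.0 kcal/mol to 4.9 kcal/mol.

B: Now the transition states, bond by bond.

A: Bond orders are Wiberg bond orders in the IAO basis, at B3LYP-D3(BJ)/def2-SVP. Start with O2-Si1, as O2 is bonded to C7, which carries the group. Then take N3-Si1.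

B: How long is each bond, how far has each come, and how evenly do they change?

A: Setting the two members side by side, the two members are about the same in the N3-Si1 distance, the O2-Si1 distance, the mean share of their change in bond order that the two forming and breaking bonds have made and the synchronicity, all at the transition state.

B: Inside the difluoromethyl member, which of the two bonds has come further?

A: The optimised structure answers that: at the transition state of the difluoromethyl member, O2-Si1 is less advanced than N3-Si1.

B: Where does the saddle point stand along the path?

A: For the position, the transition state is central in both members.

B: And where does the step end?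

A: At the far side of the path, the reaction energy in electronic energy between the separate, relaxed molecules of the two sides at ωB97M-V/def2-TZVP//B3LYP-D3(BJ)/def2-SVP in the gas phase for the difluoromethyl member, 1.1 kcal/mol, is higher than that for the ethyl member, -0.5 kcal/mol.

B: How do the barriers look at the level of the geometries?

A: There, the barrier in electronic energy above the reactant at its lowest located minimum at B3LYP-D3(BJ)/def2-SVP in the gas phase for the difluoromethyl member, 4.4 kcal/mol, is higher than that for the ethyl member, 2.8 kcal/mol.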